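Notes to self on the fragmentation `CC(O)[C:7](O[CH2:4][CH2:3][OH:9])=[O:5]>>CC(O)[C:7]1([OH:5])O[CH2:4]1.[O:9]=[CH2:3]`. Start with what is drawn. The reactant `CC(O)[C:7](=[O:5])O[CH2:4][CH2:3][OH:9]` is an ester. C7 is the carbonyl carbon, O5 its doubly bonded oxygen. On one side C7 carries a carbon with a methyl group and a hydroxyl group; neither of these is among the reacting atoms. On the other side sits the ester oxygen, then the methylene C4, then the methylene C3, then the hydroxyl oxygen O9 with its hydrogen H9.

The products are `CC(O)[C:7]1([OH:5])[CH2:4]O1` and `[CH2:3]=[O:9]`. In the product that keeps C7, the atoms C7, C4 and the old ester oxygen make a ring of three atoms, and O5 is now a hydroxyl oxygen carrying the former H9. The other product holds C3 and O9 only.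

The bookkeeping: C4-C7 forms and O5-H9 forms. C4-C3 breaks and O9-H9 breaks. C3-O9 rises to a double bond, and C7-O5 drops to a single bond. At the transition state the reacting atoms form a ring of six atoms.

What one would expect from the structures alone, going by a forecaster who saw no numbers. The forecaster reasoned that the ester group is given up for a small ring with nothing in the molecule to help, so the barrier should be very high. The forecaster judged the step to be strongly energy-consuming, so the transition state should come late and look like the products. The forecaster thought the hydrogen would move first, with O9-H9 changing before O5-H9. It reasoned that O5 taking up the hydrogen would prepare C7 for the attack by C4. The forecaster therefore pictured a single transition state but a path in two stages, with hydrogen shift expected first and then cleavage with ring closure.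

Now the path itself, from the reactant end. Two conventions to fix: barriers are counted from the minimum at the reactant end of the path; unless something else is named they are given in electronic energy, in the gas phase, at B3LYP-D3(BJ)/def2-SVP; and bond orders are Wiberg bond orders in the IAO basis.

What to look at near the start of the stretch is where the four making and breaking bonds stand and what the energy is: at 1% of the stretch of the path in which the bonds change the electronic energy at B3LYP-D3(BJ)/def2-SVP in the gas phase is 41.7 kcal/mol above the minimum at the reactant end of the path, with C4-C7 at 2.08 Å (bond order 0.08), O5-H9 at 1.68 Å (0.09), C4-C3 at 1.72 Å (0.91), O9-H9 at 0.98 Å (0.78).

Next question: how high is the top? The calculation finds a 75.4 kcal/mol barrier in electronic energy above the minimum at the reactant end of the path at B3LYP-D3(BJ)/def2-SVP in the gas phase. Single points on the same geometries give a 76.6 kcal/mol barrier in electronic energy above the minimum at the reactant end of the path at ωB97M-V/def2-TZVP//B3LYP-D3(BJ)/def2-SVP in the gas phase. On the height, the blind forecast of 65.0 kcal/mol for the barrier in electronic energy above the minimum at the reactant end of the path at B3LYP-D3(BJ)/def2-SVP in the gas phase lies 10.4 kcal/mol under the calculated value.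

Where on the stretch does the top lie? The transition state comes at 53% of the stretch of the path in which the bonds change. The blind forecast that the transition state would be late does not hold: judged by how far the bond changes have come, the transition state is central.

Past the top, look at the same four bonds again, in particular at where H9 now sits between its two oxygens and at the distance from C4 to each of its two carbon partners: at 74% of the stretch of the path in which the bonds change the electronic energy at B3LYP-D3(BJ)/def2-SVP in the gas phase is 65.8 kcal/mol above the minimum at the reactant end of the path, with C4-C7 at 1.60 Å (bond order 0.80), O5-H9 at 1.01 Å (0.68), C4-C3 at 2.23 Å (0.15), O9-H9 at 1.49 Å (0.18).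

How do the bond changes relate to each other? For the ring closure and the arrival of the hydrogen, along the path C4-C7 and O5-H9 change together. As to the two bonds of H9: the blind forecast that O9-H9 would change before O5-H9 along the path stays open: the calculation does not settle it. Regarding the overall course of the path, the forecast that the path would run in two stages does not hold: along the path the bonds change in one stage.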